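What is the barrier of this step in each of two calculations, and what do I allow for on a next step of its kind?

Look at the groups on the reacting atoms in the reaction as drawn: `CC(=O)[N-:6]/[N+:4](C)=[N:2]/C.C[Se][CH:8]=[CH2:7]>>C[Se][C@H:8]1[N:2](C)[N:4](C)[N:6](C(C)=O)[CH2:7]1`.

As drawn, from left to right, this step is a 1,3-dipolar cycloaddition of an azimine to an alkene.

The azimine is `CC(=O)[N-:6]/[N+:4](C)=[N:2]/C`, a chain of three nitrogens: N2, N4 and N6. N2, at one end, bears a methyl group and is double-bonded to N4. N4, in the middle, bears a methyl group of its own and a formal positive charge. N6, at the other end, bears an acetyl group and a formal negative charge, and a single bond joins it to N4.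

The alkene is `C[Se][CH:8]=[CH2:7]`. C8 bears one hydrogen and a selenium atom, and that selenium carries a methyl group. C7 is the methylene end of the double bond, with two hydrogens and no other group.

Now take the changes. Each end of the nitrogen chain bonds to one alkene carbon. N2 bonds to the selenium-bearing C8, so the N2-C8 bond forms. N6 bonds to the methylene carbon C7, so the N6-C7 bond forms in the same step. N2-N4 drops to a single bond, and C8-C7 drops to a single bond.

The product, `C[Se][C@@H:8]1[CH2:7][N:6](C(C)=O)[N:4](C)[N:2]1C`, has a new five-membered ring of three nitrogens and two carbons, and it carries no formal charges. In that ring, N2 and N4 each bear a methyl group, N6 bears the acetyl group, and C8, a stereocentre as drawn, bears its hydrogen and the selenium group.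

Barriers from the separated molecules, in electronic energy, in the gas phase, on geometries optimised at B3LYP-D3(BJ)/def2-SVP. The path computed for this step runs through the endo saddle point.

At B3LYP/def2-SVP this step's barrier is 16.7 kcal/mol, at B3LYP-D3(BJ)/def2-SVP 6.5 kcal/mol: a move by -10.2 kcal/mol.

For that change the class's median is -10.3 kcal/mol over 154 steps computed alike; eight of ten lie between -11.6 kcal/mol and -8.5 kcal/mol; this step lies inside that span.

A next step of this class computed alike: its barrier at B3LYP/def2-SVP plus the class's median, give or take 1.8 kcal/mol, is what to expect at B3LYP-D3(BJ)/def2-SVP: it held in eight of ten or more of these steps.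

Tried on this step: 6.4 kcal/mol expected, 6.5 kcal/mol found at B3LYP-D3(BJ)/def2-SVP: off by 0.1 kcal/mol, inside the allowance. This step's barrier is better taken from ωB97M-V/def2-TZVP, which on the same geometries gives 14.2 kcal/mol.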